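Notes for later, on the ring that gives up sulfur dioxide. The reactant is `O=[S:6]1(=O)[CH2:4][CH:1]=[CH:5][C@H:7]1c1cccc(Cl)c1`, and the first job is to read off which groups sit on the reacting atoms. S6 carries two oxygens, each doubly bonded, and is bonded to both C4 and C7. C4 is a plain methylene with two hydrogens. C7 carries one hydrogen and the aryl ring, a phenyl with chlorine meta to the point of attachment, and C7 is drawn as a stereocentre. C1 and C5 each carry one hydrogen and share the ring's double bond, with C1 bonded to C4 and C5 bonded to C7. Counted around, the drawn ring has five members, one sulfur and four carbons.

The whole change is `O=[S:6]1(=O)[CH2:4][CH:1]=[CH:5][C@H:7]1c1cccc(Cl)c1>>O=[S:6]=O.Clc1cccc(/[CH:7]=[CH:5]\[CH:1]=[CH2:4])c1`. Two molecules come out: sulfur dioxide, `O=[S:6]=O`, and the diene `[CH2:4]=[CH:1]/[CH:5]=[CH:7]\c1cccc(Cl)c1`, with the aryl ring on one end of its four-carbon chain. Two bonds break, C4-S6 and C7-S6. C4-C1 rises to a double bond. C5-C7 rises to a double bond. C1-C5 drops to a single bond. The sulfur leaves with both its oxygens, and the four carbons stay joined in the order C4, C1, C5, C7. The two breaking bonds differ at their carbon ends: a methylene at C4, the aryl-bearing carbon at C7.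

So, the open questions. Where along the path does the transition state lie? Do C4-S6 and C7-S6 change together or one after the other? How high is the barrier?

Conventions for these notes: the level is B3LYP-D3(BJ)/def2-SVP in the gas phase and the energies are given in electronic energy, unless something else is named; a barrier is counted from the minimum at the reactant end of the path. Also, by bond order is meant the Wiberg bond order in the IAO basis, by charge the IAO charge.

The things to watch on the path are the two bonds to sulfur, C4-S6 and C7-S6. In the calculation, at 3% of the stretch of the path in which the bonds change the electronic energy at B3LYP-D3(BJ)/def2-SVP in the gas phase is 4.2 kcal/mol above the minimum at the reactant end of the path, with C4-S6 at 1.86 Å (bond order 0.73), C7-S6 at 1.98 Å (0.62).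

Now the question of order, taking each bond to sulfur in turn. On the computed path, C7-S6 reaches half of its change at 40% of the stretch of the path in which the bonds change, and C4-S6 reaches half of its change at 52% of that stretch. Looking at the path as a whole, along the path the bonds change in one stage.

Next, the saddle point itself. On this path, the transition state comes at 51% of the stretch of the path in which the bonds change, and judged by how far the bond changes have come, the transition state is central. For the height, the calculation has a barrier in electronic energy above the minimum at the reactant end of the path at B3LYP-D3(BJ)/def2-SVP in the gas phase that comes to 18.8 kcal/mol. Right beside it stands a barrier in electronic energy above the minimum at the reactant end of the path at ωB97M-V/def2-TZVP//B3LYP-D3(BJ)/def2-SVP in the gas phase that comes to 34.1 kcal/mol.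

Past the saddle point, the thing to look at is what remains of the two bonds to sulfur as the sulfur dioxide unit moves off the carbon chain. On the product side of the saddle point, at 77% of the stretch of the path in which the bonds change the electronic energy at B3LYP-D3(BJ)/def2-SVP in the gas phase is 13.7 kcal/mol above the minimum at the reactant end of the path, with C4-S6 at 2.55 Å (bond order 0.15), C7-S6 at 2.70 Å (0.09).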